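Student: In the rearrangement of `C#CC(=C)C(O)=C=C`, what actually happens to the atoms between the start and the end of the path?

Start with what the drawing shows. With its labels the reactant is `C#C[C:1](=C)[C:2](=[C:7]=C)[OH:6]`. C2 is the crowded centre of the story: it carries the hydroxyl oxygen O6, it is doubly bonded to C7, and it is singly bonded to C1. C7 is the middle carbon of an allene, so beyond it sits a terminal methylene end. C1 is a carbon of its own alkene, with a methylene end on one side and an ethynyl group on the other. The product is `[H]/[O+:6]=[C-:2]\[C:7](=C)[C:1](=C)C#C`. Here C1 still carries its methylene end and its ethynyl group, but it is now attached to C7, and C2 is left with two neighbours only, C7 and O6, drawn with a formal negative charge on C2 and a formal positive charge on O6.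

Reading one drawing against the other, the whole enyne fragment on C1 moves from one carbon to the next. The bond C1-C7 forms. The bond C2-C1 breaks. C2-C7 drops to a single bond, and C2-O6 rises to a double bond. C1, C2 and C7 make a ring of three atoms at the transition state, and the bond to O6 lies outside that ring.

That leaves the questions which the drawings cannot answer. How high is the climb? Where on the way does the transition state lie? And how do the two bonds at C1 stand at different places along the way?

Two conventions are needed for this. For the bonds, bond orders are Wiberg bond orders in the IAO basis and charges are IAO charges. For the energies, barriers are counted from the minimum at the reactant end of the path; unless something else is named they are given in electronic energy, in the gas phase, at B3LYP-D3(BJ)/def2-SVP.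

Now walk the path from the reactant end, keeping an eye on the triangle of C1, C2 and C7. Look at the distance across the open side of the triangle and at the bond that still holds C1 in place: 4% into the stretch of the path in which the bonds change, the electronic energy at B3LYP-D3(BJ)/def2-SVP in the gas phase stands at 27.4 kcal/mol above the minimum at the reactant end of the path; C1-C7 is 2.16 Å long (bond order 0.06), C2-C1 is 1.51 Å long (0.95).

The next thing to ask for is the top of the path. On its location, the transition state comes at 51% of the stretch of the path in which the bonds change, and judged by how far the bond changes have come, the transition state is central. As for the form of the profile, the path runs in one stage. For the two bonds at C1 the calculation marks a midpoint each: C1-C7 is half changed at 45% of the stretch of the path in which the bonds change, and C2-C1 is half changed at 53% of that stretch.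

How high is the top? The path itself has a barrier in electronic energy above the minimum at the reactant end of the path at B3LYP-D3(BJ)/def2-SVP in the gas phase that comes to 64.4 kcal/mol. A single-point energy on the same geometries yields a barrier in electronic energy above the minimum at the reactant end of the path at ωB97M-V/def2-TZVP//B3LYP-D3(BJ)/def2-SVP in the gas phase that comes to 64.6 kcal/mol.

Beyond the top, look at the same two contacts of C1 again, on the side of the path that leads to the product: 73% into the stretch of the path in which the bonds change, the electronic energy at B3LYP-D3(BJ)/def2-SVP in the gas phase stands at 53.8 kcal/mol above the minimum at the reactant end of the path; C1-C7 is 1.59 Å long (bond order 0.82), C2-C1 is 2.00 Å long (0.21).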